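Notes on the bonds to make and break, by atom label, in this step: `Cl[C:5]([CH:9]=[C:10]=[O:1])=[O:7].FC[CH:4]=[O:8]>>FC[C@@H:4]1[O:7][C:5](Cl)=[CH:9][C:10](=[O:1])[O:8]1`. The step drawn here, read from left to right, is a [4+2] cycloaddition of an alpha-oxoketene with a carbonyl compound to a 1,3-dioxin-4-one. Two bonds form, O7-C4 and C10-O8, and no two atoms bonded on the left are parted on the right. On the left, `[O:1]=[C:10]=[CH:9][C:5](=[O:7])Cl` is a ketene whose C9 carries a hydrogen and an acid chloride carbon, C5, which holds the chlorine and is double-bonded to O7. C10 is the central ketene carbon, double-bonded to C9 and to O1. The partner, `[O:8]=[CH:4]CF`, is an aldehyde: C4 is its carbonyl carbon, double-bonded to O8, and carries a hydrogen and a fluoromethyl group. On the right stands one molecule, `[O:1]=[C:10]1[CH:9]=[C:5](Cl)[O:7][C@@H:4](CF)[O:8]1`, a six-membered ring with two oxygens. Round the ring the atoms are C4, O7, C5, C9, C10, O8. C4-O8 drops to a single bond, O7-C5 drops to a single bond, and C9-C10 drops to a single bond; C5-C9 rises to a double bond. C4 now bears both ring oxygens, its hydrogen and the fluoromethyl group, and is drawn as a stereocentre of one defined configuration. C10 is the carbonyl carbon of the ring, with O1 outside it. Both levels are run on one set of geometries, from B3LYP-D3(BJ)/def2-SVP; reaction energies are differences between the separate, relaxed molecules of the two sides; the comparison is of electronic energies in the gas phase. This step's reaction energy reads -22.6 kcal/mol at B3LYP-D3(BJ)/def2-SVP and -15.8 kcal/mol at B3LYP-D3(BJ)/def2-TZVP: the reaction energy shifts by +6.8 kcal/mol. For this class (473 counted steps), the shift has its median at +7.6 kcal/mol; +6.4 kcal/mol to +9.2 kcal/mol holds eight of ten; this step is among those counted and lies inside that span. With a further step of this class in hand, the reaction energy at B3LYP-D3(BJ)/def2-TZVP is estimated as the one at B3LYP-D3(BJ)/def2-SVP plus 7.6 kcal/mol, give or take 1.6 kcal/mol, as far as that span reaches from the median; the margin tells how well the one level can stand in for the other in this class, not how accurate either is. Applied to this step, the rule turns -22.6 kcal/mol into -15.0 kcal/mol (plus 7.6 kcal/mol), where B3LYP-D3(BJ)/def2-TZVP gives -15.8 kcal/mol, 0.8 kcal/mol away, inside the margin. For steps of this kind the more reliable ωB97M-V/def2-TZVP puts the reaction energy about 6 kcal/mol lower than B3LYP-D3(BJ)/def2-TZVP does, which would make it about -22 kcal/mol for this step.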